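I look at the step as drawn. `[Pd:2]([C@H:3](C(OC)=O)[CH2:4]c1c(c(ccc1)F)/C=C/c1ccc(N(C)C)cn1)([Cl:6])<-[P:5](C1CCCCC1)(c1ccccc1-c1c(cccc1OC)OC)C1CCCCC1>>[PdH:2]<-1(<-[CH:4](c2cccc(c2/C=C/c2ncc(N(C)C)cc2)F)=[CH:3]1C(OC)=O)([Cl:6])<-[P:5](C1CCCCC1)(c1c(-c2c(OC)cccc2OC)cccc1)C1CCCCC1` I begin at the dimethylamino group, which sits across the pyridine ring from the bridge. The ring nitrogen stands beside the carbon that carries that bridge, a carbon-carbon double bond. The bridge leads me to a benzene ring, where its carbon stands between a fluorine and the carbon that carries C4. C4 holds H4 and leads to C3, C3 holds a methyl ester, and C3 takes me to Pd2.

What happens here is a beta-hydride elimination at palladium. The ligands of Pd2 at the start include a dimethoxybiphenylyl dicyclohexylphosphine and chloride. Both geometries and energies stem from OrbMol v2, which is a neural network potential. Which atoms move? As drawn, Pd2-H4 forms, and C4-H4 breaks; C4 joins Pd2 as part of the bound alkene. How does Pd2 reach H4 at the start? At the start H4 and C4 are held by Pd2 in an agostic contact that is not drawn. What stands opposite what on the metal? On Pd2, C3 lies opposite P5 at the start and the former H4 opposite Cl6 at the end; forms with the ligands rearranged were not examined. How do the ester and the aryl ring sit on the new alkene? The bound alkene ends with its two groups on opposite sides of the double bond.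

I follow H4 first. C4-H4 passes from 1.23 Å in the first minimum to 1.66 Å in the transition state. Pd2-H4 moves from 1.54 Å in the transition state to 1.51 Å in the second minimum. The angle C4-H4-Pd2 is 89° in the transition state and 73° in the second minimum. Then I watch the carbons on the metal. In the first minimum Pd2-C4 is 2.27 Å, at the transition state 2.25 Å. At the transition state Pd2-C3 measures 2.16 Å; it is 2.04 Å in the first minimum and 2.34 Å in the second minimum. C3-C4 passes from 1.47 Å through 1.41 Å in the transition state to 1.36 Å. I finish the shape with the other two ligands. Pd2-P5 moves from 2.40 Å through 2.34 Å at the transition state to 2.28 Å. At the transition state Pd2-Cl6 stands at 2.39 Å; it is 2.34 Å in the first minimum and 2.43 Å in the second minimum.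

OrbMol v2 was fitted to ωB97M-V/def2-TZVPD; a small network trained at that level on similar steps corrected its electronic energies. I turn to the energies now. The measure is gas-phase electronic energy, from the first minimum. I find a saddle point 2.7 kcal/mol above the start. One starting conformer stands behind the barrier. The end minus the start comes to 0.4 kcal/mol, and the two count as level. One barrier of the step, forward or back, is near the error of the method. I keep two limits in mind as I stop. Zero-point energy is left out of the electronic energies, and a hydrogen moves in this step. The remaining steps of the cycle were not computed.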